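In `[H]/[N:7]=[CH:4]\C(O)(O)O.O=[CH:8]O>>O=[C:8](O)[NH:7][CH2:4]C(O)(O)O`, C4 carries one hydrogen and stands next to a carbon bearing three hydroxyl groups, N7 carries one hydrogen, and C8 carries a carbonyl oxygen, a hydroxyl group and H8. The steps of one class all share one pattern of changing bonds between the same elements; in this step a carbon-hydrogen bond forms, a carbon-nitrogen bond forms, a carbon-hydrogen bond breaks and a carbon-nitrogen double bond becomes a single bond; the members are steps that start from two molecules, taken from a public data set and computed anew. The sorting looks at the changing bonds and at which of them share an atom, at nothing beyond in the molecules; the members hold up to 9 non-hydrogen atoms. The molecule holding C4 and N7 is an imine, `[H]/[N:7]=[CH:4]\C(O)(O)O`, with its double bond between those two atoms. The molecule holding C8 is formic acid, `O=[CH:8]O`, and H8 is its hydrogen on carbon, distinct from the hydrogen of its hydroxyl group. The step takes the carbon-hydrogen bond of formic acid across the imine double bond: H8 goes to the carbon end and C8 to the nitrogen end. C8-H8 breaks, C4-H8 forms, N7-C8 forms, and C4-N7 drops to a single bond. The two reactants become a single molecule, with no atom lost. At the saddle point the reacting atoms C4, N7, C8 and H8 form a ring of four atoms. New in the product, `O=[C:8](O)[NH:7][CH2:4]C(O)(O)O`, a carbamic acid, are the bonds N7-C8 and C4-H8: C8 is now a carboxyl carbon on N7, and C4 is a methylene carbon bearing the former H8. Barriers from the separated molecules, in electronic energy, in the gas phase, on geometries optimised at B3LYP-D3(BJ)/def2-SVP. This step's barrier reads 66.3 kcal/mol at B3LYP-D3(BJ)/def2-SVP and 71.6 kcal/mol at ωB97M-V/def2-TZVP, a move by +5.3 kcal/mol. For that change the class's median is +4.4 kcal/mol over 32 steps computed alike; eight of ten lie between +3.1 kcal/mol and +6.6 kcal/mol; this step lies inside that span. Take the barrier at B3LYP-D3(BJ)/def2-SVP of a next step computed alike and add the median of its class; the barrier at ωB97M-V/def2-TZVP should lie within 2.2 kcal/mol of that: eight of ten or more of the counted steps lay inside. On this step itself the barrier at B3LYP-D3(BJ)/def2-SVP lies 5.3 kcal/mol from the one at ωB97M-V/def2-TZVP; the median added brings it to 70.7 kcal/mol, 0.9 kcal/mol away: within the allowance. This step is one of the 32 steps counted.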